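`C[C:5](Cl)=[C:2]=O.CCC(C)=[C:1]=[O:9]`

Chlorine and a methyl group sit on C5, and an ethyl and a methyl group sit on the carbon next to C1, in the reaction as drawn: `C[C:5](Cl)=[C:2]=O.CCC(C)=[C:1]=[O:9]>>CC/C(C)=[C:1]1/[C@@:5](C)(Cl)[C:2](=O)[O:9]1`. The step drawn here, read from left to right, is a [2+2] cycloaddition of two ketenes to a 4-alkylidene beta-lactone (the diketene type).

The chlorinated partner is `C[C:5](Cl)=[C:2]=O`, a ketene in which C5 carries its chlorine and its methyl group and is double-bonded to C2, the central ketene carbon. The other double bond of C2 goes to an oxygen that carries no label. The second partner is `CCC(C)=[C:1]=[O:9]`, also a ketene. Its central carbon is C1, double-bonded on one side to O9 and on the other to the unlabelled carbon that holds the ethyl and methyl groups. Neither molecule has a ring, and none of the labelled atoms carries a hydrogen.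

Four atoms take part, C5 and C2 from the chlorinated ketene, C1 and O9 from its partner. Two bonds form: C5-C1, a new carbon-carbon bond, and C2-O9, a new carbon-oxygen bond. The C5-C2 double bond drops to a single bond, and the C1-O9 double bond drops to a single bond.

The product `CC/C(C)=[C:1]1\[O:9][C:2](=O)[C@:5]1(C)Cl` has a new four-membered ring made of C1, C5, C2 and O9. C5 is now a stereocentre bearing chlorine, methyl, C1 and C2. C2 is now a lactone carbonyl carbon, with O9 in the ring and its unlabelled oxygen outside it. C1 now bears C5 and O9, and its double bond to the carbon with the ethyl and methyl groups lies outside the ring.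

Counted from the separated molecules: electronic energies, gas phase, geometries from B3LYP-D3(BJ)/def2-SVP throughout. 23.7 kcal/mol at M06-2X/def2-TZVP, 21.5 kcal/mol at ωB97M-V/def2-TZVP: this step's barrier moves by -2.2 kcal/mol between the two. Eight of ten of the 266 steps of its class computed alike show a move between -1.8 kcal/mol and -0.3 kcal/mol, with a median of -0.9 kcal/mol: this step lies under the lower end of that span. Add the class's median to a barrier at M06-2X/def2-TZVP: in eight of ten or more of these steps the sum lay within 0.9 kcal/mol of the barrier at ωB97M-V/def2-TZVP; on a next step of the class allow for as much. For this step the sum is 22.8 kcal/mol and the barrier at ωB97M-V/def2-TZVP 21.5 kcal/mol: 1.3 kcal/mol apart, outside the allowance.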